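What could the forecaster see, and what could it not? The forecaster saw the structures, the bonds that change, the level and the medium; it saw no number of the calculation. The step as drawn is `C=[C:3](C)/[C:7](N)=[C:2](/N)[C:8](C)=O>>C=[C:3](C)[C:8](C)=O.N[C:2]#[C:7]N`.

Read the left side with care. C7 and C2 are joined by a double bond, and each of them carries an amino group. C7 is also bonded to C3, which bears a methylene end and a methyl group. C2 is also bonded to C8, which bears a methyl group and the ketone oxygen. On the right stand two molecules: one in which C8 is bonded to C3, and a small one in which C2 and C7 share a triple bond between two amino groups. C8-C3 forms, while C2-C8 and C7-C3 break. The reacting atoms C3, C7, C2 and C8 form a ring of four atoms at the transition state.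

From this alone, what could be said of the climb? The forecaster pictured C8 moving across from C2 to C3 in a single motion. It reasoned that a ring of this size would have poor orbital overlap, and it expected that to weigh on the barrier. The forecaster judged that the amino groups and the ketone would ease this only somewhat. And what of the look of the transition state? The forecaster reasoned that the step would trade a conjugated diene for an isolated enone and an electron-rich alkyne, and it expected a strongly uphill reaction. The forecaster concluded that the transition state would be late and would resemble the products. It pictured C8-C3 as already somewhat shorter than C7-C3 at that point. It guessed a figure for the barrier and for each of these two distances.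

Energies need a convention before anyone can weigh them. Energies are given in electronic energy at ωB97M-V/def2-TZVP//B3LYP-D3(BJ)/def2-SVP in the gas phase, unless something else is named, and a barrier is counted from the minimum at the reactant end of the path. What does the whole step cost? The calculation gives a reaction energy of 45.5 kcal/mol in electronic energy between the minima at the two ends of the path at ωB97M-V/def2-TZVP//B3LYP-D3(BJ)/def2-SVP in the gas phase. And how high is the climb? Here the path has a barrier in electronic energy above the minimum at the reactant end of the path at ωB97M-V/def2-TZVP//B3LYP-D3(BJ)/def2-SVP in the gas phase that comes to 94.1 kcal/mol. The blind forecast of 60.0 kcal/mol for the barrier in electronic energy above the minimum at the reactant end of the path at ωB97M-V/def2-TZVP//B3LYP-D3(BJ)/def2-SVP in the gas phase lies 34.1 kcal/mol under the calculated value.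

Is the summit a genuine one? The structure there carries a single imaginary frequency of 603i cm-1. Does the path pause anywhere on the way up? The path runs in one stage.

Next come the distances, bond by bond. The new bond is pinned down by two values, C8-C3 measuring 1.51 Å at the product end of the path and C8-C3 measuring 1.77 Å at the transition state. The forecast of 2.05 Å for C8-C3 is 0.28 Å longer than the calculated value. The breaking bond on the far side of the ring shows C7-C3 measuring 1.48 Å at the reactant end of the path and C7-C3 measuring 2.03 Å at the transition state. The forecast of 2.15 Å for C7-C3 is 0.12 Å longer than the calculated value and counts as a hit. The remaining breaking bond shows C2-C8 measuring 1.48 Å at the reactant end of the path and C2-C8 measuring 1.54 Å at the transition state.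

A distance alone leaves a sceptic asking how much bonding is present. Bond orders are Wiberg bond orders in the IAO basis and charges are IAO charges, at B3LYP-D3(BJ)/def2-SVP. The optimised structure has a bond order of 0.64 for C8-C3 at the transition state, a bond order of 0.35 for C7-C3 and a bond order of 0.86 for C2-C8. Beside these stands a bond order of 1.68 for C2-C7.

Which atoms carry the motion over the top? Of the stretching of the three forming and breaking bonds in the imaginary mode, C7-C3 makes up 55%. Of the stretching of the three forming and breaking bonds in the imaginary mode, C8-C3 makes up 42%. Of the stretching of the three forming and breaking bonds in the imaginary mode, C2-C8 makes up 3%. And in what sequence do the bonds change? Along the path C7-C3 and C8-C3 change together, and along the path C2-C8 lags behind C7-C3.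

How far has each bond come by the summit? C8-C3 has made 64% of its change in bond order at the transition state. C7-C3 has made 66% of its change in bond order. C2-C8 has made 22% of its change in bond order. The three forming and breaking bonds have made 51% of their change in bond order on average, with a synchronicity of 0.71 at the transition state. The blind forecast that the transition state would be late does not hold: this is a central transition state.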